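I take the step as drawn: `COC(=O)C[N:7]=[N+:2]=[N-:3].CC(=O)O[CH:8]=[CH2:4]>>COC(=O)C[N:7]1[N:2]=[N:3][C@H:8](OC(C)=O)[CH2:4]1`. Two bonds have to form, N7-C4 and N3-C8. Nothing breaks outright. N7-N2 drops to a single bond. C4-C8 drops to a single bond. Now I place the groups. N7 carries the methylene that leads to the ester group. C8 bears the acetoxy group, and C4 is the methylene end of the alkene. So N7 joins the methylene end, and N3 joins the carbon with the acetoxy group. The drawn product holds a five-membered ring: N7, N2, N3, C8, C4. The step drawn here, read from left to right, is a 1,3-dipolar cycloaddition of an azide to an alkene. At the saddle point the reacting atoms form a ring of five atoms.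

Where does the geometry come from? The saddle point and the minima on both sides were optimised at B3LYP-D3(BJ)/def2-SVP. Every other level I use is a single point on those geometries. I have three questions. How high is the barrier at the geometry's own level? How far does that number differ at the other levels? And what does the reaction energy come to at each one?

I fix the convention now. The level is B3LYP-D3(BJ)/def2-SVP in the gas phase, the energies are given in electronic energy and a barrier is counted from the separated molecules, unless something else is named. I start with the geometry's own level. The calculation gives a 13.6 kcal/mol barrier above the separated molecules, in electronic energy at B3LYP-D3(BJ)/def2-SVP in the gas phase. Beside it I put a reaction energy that comes to -29.6 kcal/mol between the separate, relaxed molecules of the two sides, in electronic energy at B3LYP-D3(BJ)/def2-SVP in the gas phase.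

I go through the other levels by name, one functional after another, one basis set after another. I begin with B3LYP/6-31G(d). On those geometries I find a 22.5 kcal/mol barrier above the separated molecules, in electronic energy at B3LYP/6-31G(d)//B3LYP-D3(BJ)/def2-SVP in the gas phase. In electronic energy in the gas phase, the change from B3LYP-D3(BJ)/def2-SVP to B3LYP/6-31G(d)//B3LYP-D3(BJ)/def2-SVP raises the barrier, counted from the separated molecules, by 8.9 kcal/mol. I write down a reaction energy that comes to -25.8 kcal/mol between the separate, relaxed molecules of the two sides, in electronic energy at B3LYP/6-31G(d)//B3LYP-D3(BJ)/def2-SVP in the gas phase.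

The next name is M06-2X/6-31G(d). On the same geometries I arrive at a 17.6 kcal/mol barrier above the separated molecules, in electronic energy at M06-2X/6-31G(d)//B3LYP-D3(BJ)/def2-SVP in the gas phase. In electronic energy in the gas phase, the change from B3LYP-D3(BJ)/def2-SVP to M06-2X/6-31G(d)//B3LYP-D3(BJ)/def2-SVP raises the barrier, counted from the separated molecules, by 4.0 kcal/mol. I note a reaction energy that comes to -36.1 kcal/mol between the separate, relaxed molecules of the two sides, in electronic energy at M06-2X/6-31G(d)//B3LYP-D3(BJ)/def2-SVP in the gas phase.

Now I keep that functional and change the basis set, which brings me to M06-2X/6-311+G(d,p). Here I get a 20.4 kcal/mol barrier above the separated molecules, in electronic energy at M06-2X/6-311+G(d,p)//B3LYP-D3(BJ)/def2-SVP in the gas phase. In electronic energy in the gas phase, the change from B3LYP-D3(BJ)/def2-SVP to M06-2X/6-311+G(d,p)//B3LYP-D3(BJ)/def2-SVP raises the barrier, counted from the separated molecules, by 6.8 kcal/mol. I record a reaction energy that comes to -32.7 kcal/mol between the separate, relaxed molecules of the two sides, in electronic energy at M06-2X/6-311+G(d,p)//B3LYP-D3(BJ)/def2-SVP in the gas phase.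

One name remains: PBE0-D3(BJ)/def2-TZVP. The computed value is a 19.6 kcal/mol barrier above the separated molecules, in electronic energy at PBE0-D3(BJ)/def2-TZVP//B3LYP-D3(BJ)/def2-SVP in the gas phase. In electronic energy in the gas phase, the change from B3LYP-D3(BJ)/def2-SVP to PBE0-D3(BJ)/def2-TZVP//B3LYP-D3(BJ)/def2-SVP raises the barrier, counted from the separated molecules, by 6.0 kcal/mol. My list closes with a reaction energy that comes to -32.5 kcal/mol between the separate, relaxed molecules of the two sides, in electronic energy at PBE0-D3(BJ)/def2-TZVP//B3LYP-D3(BJ)/def2-SVP in the gas phase.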